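Draw it out and the reaction is plain: `CC(=O)/[CH:7]=[N+:1](\C)[CH2-:3].C[C:5](C)=[CH2:8]>>CC(=O)[C@H:7]1[N:1](C)[CH2:3][CH2:8][C:5]1(C)C`. The alkene carries two methyl groups on C5 and only hydrogens on C8. On the other partner, an azomethine ylide, C3 is a bare methylene end, N1 carries a methyl group, and C7 carries an acetyl group. C7-C5 and C3-C8 form, and a ring of five atoms closes. The second reaction keeps the alkene and swaps one group: the partner is now `[CH2-:3]/[N+:1](C)=[CH:7]/CC`, with an ethyl group on C7 in place of the acetyl. The change sits directly on an atom that gains a bond.

The forecaster pictured the filled orbital of the ylide engaging the empty orbital of the alkene. The forecaster argued that the ethyl group would keep that filled orbital high in energy. The acetyl group should spread the negative charge into the carbonyl and should lower that orbital. The forecaster argued that the acetyl member would also give up part of its conjugation at the transition state. That settling of the acetyl reactant should appear directly in a barrier taken from the separated molecules. The forecaster expected the ethyl member to react over the lower barrier and guessed a size for the gap.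

What follows is electronic energy at ωB97M-V/def2-TZVP on geometries from B3LYP-D3(BJ)/def2-SVP in the gas phase, with each barrier counted from the separated molecules, wherever nothing else is named. On the direction: the blind forecast that the ethyl member would have the lower barrier holds: the barrier in electronic energy above the separated molecules at ωB97M-V/def2-TZVP//B3LYP-D3(BJ)/def2-SVP in the gas phase for the acetyl member, 6.6 kcal/mol, is higher than that for the ethyl member, -0.4 kcal/mol. The blind forecast of 4.0 kcal/mol for the gap by which the ethyl member would lie below the other, both barriers taken in electronic energy above the separated molecules at ωB97M-V/def2-TZVP//B3LYP-D3(BJ)/def2-SVP in the gas phase, came out 3.0 kcal/mol too small. Set side by side in the calculation, the barrier in electronic energy above the separated molecules at ωB97M-V/def2-TZVP//B3LYP-D3(BJ)/def2-SVP in the gas phase of the ethyl member lies 7.0 kcal/mol below that of the acetyl member.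

Now the two transition states, one new bond at a time. Bond orders are Wiberg bond orders in the IAO basis, at B3LYP-D3(BJ)/def2-SVP. The transition state is early in both members. A chemist who has changed a group on C7 asks about the new bond at that carbon. At the carbon that carries the group, the share of its change in bond order that C7-C5 has made at the transition state of the acetyl member, 23%, and that at the transition state of the ethyl member, 19%, are about the same. At the methylene end of the ylide, the share of its change in bond order that C3-C8 has made at the transition state of the ethyl member, 22%, is smaller than that at the transition state of the acetyl member, 38%. For the pair of new bonds, the mean share of their change in bond order that the two forming bonds have made at the transition state of the acetyl member, 31%, is larger than that at the transition state of the ethyl member, 21%. On evenness, the synchronicity at the transition state of the ethyl member, 0.93, is larger than that at the transition state of the acetyl member, 0.75. Within the ethyl member, at the transition state of the ethyl member, C3-C8 and C7-C5 are about equally far along.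

The step ends in the ring as drawn, and for the two products the reaction energy in electronic energy between the separate, relaxed molecules of the two sides at ωB97M-V/def2-TZVP//B3LYP-D3(BJ)/def2-SVP in the gas phase for the ethyl member, -74.4 kcal/mol, is lower than that for the acetyl member, -58.4 kcal/mol. One more look at the barriers themselves: the barrier in electronic energy above the separated molecules at B3LYP-D3(BJ)/def2-SVP in the gas phase for the acetyl member, 2.2 kcal/mol, is higher than that for the ethyl member, -3.2 kcal/mol.

Does the barrier go along with how far C3-C8 has come at the transition state?

In this pair the lower barrier in electronic energy above the separated molecules at ωB97M-V/def2-TZVP//B3LYP-D3(BJ)/def2-SVP in the gas phase goes with the smaller share of its change in bond order that C3-C8 has made at the transition state.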